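The forecaster thought at once of an azide adding across an alkyne, with both new bonds made in one event. Before that reasoning is retold, the names have to be fixed: partner A is `CC[N:4]=[N+:2]=[N-:6]`, which bears N2, N4 and N6, and partner B is `[CH:1]#[C:5]B(OC)OC`, which bears C1 and C5. As drawn, N4 carries the ethyl group, N6 is the free end of the three-nitrogen chain, C1 carries the alkyne hydrogen, and C5 carries the boron with its two methoxy groups. N4-C1 forms and N6-C5 forms, so a ring closes, and the product is `CCn1cc(B(OC)OC)nn1`.

What would one have to know to guess a barrier? The forecaster reasoned that the alkyne must bend and the azide must fold while the new bonds are made, and that this should cost a good deal of energy. It thought that the empty orbital on boron would pull the acceptor orbital of the alkyne down somewhat, so the forecaster expected a barrier a little under that of a plain terminal alkyne. On the two distances, the forecaster mistakenly argued that boron should make C5 the more electrophilic carbon (as a π acceptor, boron in fact makes the far carbon, C1, the more electrophilic one), and from that premise expected that N6 would come closer to C5 than N4 comes to C1. It reasoned further that the ethyl group on N4 would press against the hydrogen on C1 and should hold that bond back. On the position of the saddle point, the forecaster judged that so much energy should be released in making the triazole ring that the transition state would come early, with the partners expected to be still apart.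

Now the calculation, question by question. How many stages are there? In the computed path, the path has a single stage, and the reacting atoms form a ring of five atoms at the saddle point. How close has the ethyl-bearing nitrogen come to the terminal carbon? The optimised structure has an N4-C1 distance of 2.04 Å at the transition state. On this contact, the forecast of 2.30 Å for N4-C1 is 0.26 Å longer than the calculated value. And the other end of the azide? There the geometry shows an N6-C5 distance of 2.34 Å. The forecast of 2.15 Å for N6-C5 is 0.19 Å shorter than the calculated value.

How high is the climb? A convention is needed to read any energy: what follows is electronic energy with zero-point energy at ωB97M-V/def2-TZVP on geometries from B3LYP-D3(BJ)/def2-SVP in the gas phase wherever nothing else is named, with each barrier counted from the complex of the two partners. The calculation finds a 20.5 kcal/mol barrier in electronic energy with zero-point energy above the complex of the two partners at ωB97M-V/def2-TZVP//B3LYP-D3(BJ)/def2-SVP in the gas phase. Set against that number, the blind forecast of 23.0 kcal/mol for the barrier in electronic energy with zero-point energy above the complex of the two partners at ωB97M-V/def2-TZVP//B3LYP-D3(BJ)/def2-SVP in the gas phase lies 2.5 kcal/mol over the calculated value. The far end of the path lies at a reaction energy of -65.1 kcal/mol in electronic energy with zero-point energy between the minima at the two ends of the path at ωB97M-V/def2-TZVP//B3LYP-D3(BJ)/def2-SVP in the gas phase.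

How far have the bonds come at the top? One definition is needed: the bond orders are of Wiberg's kind, in the IAO basis and the charges are IAO charges, at B3LYP-D3(BJ)/def2-SVP. By that measure N4-C1 stands at 26% of its change in bond order at the transition state, and N6-C5 stands at 19% of its change in bond order. In the mean, the two forming bonds have made 23% of their change in bond order on average. As to where the saddle point lies on the path, the blind forecast that the transition state would be early holds: the transition state is early.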